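The bonds made and broken are read from the labelled reaction: `COc1cccc2c1C(=O)C=C[C@]21O[C@@H]2c3c1c[c:7]c(OC[CH:5]=[CH2:6])c3[C@H](O)[C@@H]1O[C@@H]12>>COc1cccc2c1C(=O)C=C[C@]21O[C@@H]2c3c1c[c:7]1c(c3[C@H](O)[C@@H]3O[C@@H]32)OC[C@@H:5]1[CH2:6]`. C5-C7 forms, and no bond breaks. In the same step C6-C5 drops to a single bond. As drawn, the step is a five-membered ring closure by an aryl radical on an allyl group.

C7 is a ring carbon of the aryl group that carries no hydrogen in the drawing and bears the unpaired electron; its neighbour in the ring holds the ether oxygen. That oxygen leads through a methylene group to C5, the inner carbon of the allyl double bond, and C6 is its terminal methylene. In the product C6 bears the unpaired electron. The epoxide, the hydroxyl group and the enone carbonyl sit on none of the reacting atoms.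

How far apart are C5 and C7 at the saddle point, and how long is C6-C5 there? The computed structure shows C5-C7 at 2.34 Å at the saddle, alongside C6-C5 measuring 1.34 Å in the transition structure. For comparison, the calculation gives a C6-C5 separation of 1.32 Å at the path's reactant end. The closed ring carries C5-C7 of length 1.52 Å at the path's end and C6-C5 measuring 1.48 Å in the path's last minimum.

How high does the barrier lie, and where does the step finish? The neural network potential OrbMol v2 yielded the energies and coordinates. Throughout, numbers mean gas-phase free energy (1 atm, 298 K, Grimme's treatment of low modes), counted from the minimum on the reactant side. The ring closure has a barrier of 3.1 kcal/mol. The step closes with a reaction energy that comes to -33.6 kcal/mol from one end of the path to the other. The path started from one starting conformer. The potential was trained to match ωB97M-V/def2-TZVPD.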